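`C[S@:8](=[O:6])[CH2:3][CH2:7]C(F)(F)F>>C[S:8][OH:6].FC(F)(F)[CH:7]=[CH2:3]`

`CC(=O)O[CH2:7][CH2:3][S@:8](C)=[O:6]>>CC(=O)O[CH:7]=[CH2:3].C[S:8][OH:6]`

The pair shown is made of two reactions of a single class: from left to right as drawn, a sulfoxide syn elimination each time.

One group separates the two structures: the 3,3,3-trifluoropropyl member has a trifluoromethyl group on C7, and the 2-acetoxyethyl member has an acetoxy group there, joined through its ester oxygen. The left-hand side of each reaction is one molecule, a sulfoxide with the chain C3 and C7 on S8. The right-hand side is two molecules: an alkene made of C7 and C3 with the changed group, and a sulfur compound in which O6 carries the former H7. For both members, H7-O6 is the new bond, H7-C7 and C3-S8 are lost, S8-O6 drops to a single bond, and C7-C3 rises to a double bond. The changed group stands directly on C7, an atom whose bonds change, on both sides. On the left-hand side, S8 lies two bonds from C7; on the right-hand side, S8 belongs to the other molecule.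

The reaction energies compared are electronic ones, from the single level B3LYP-D3(BJ)/def2-SVP; in the solvent model no structure is relaxed again: reactants and products stand as optimised in the gas phase; both reaction energies are defined alike: the difference between the separate, relaxed molecules of the two sides, with the left-hand side subtracted; reaction energies are ranked with their signs, the more negative being the lower, and not ranked at 1.0 kcal/mol or less apart.

The reaction energies in the gas phase are 14.9 kcal/mol (the 3,3,3-trifluoropropyl member) and 11.1 kcal/mol (the 2-acetoxyethyl member): the 2-acetoxyethyl member is lower in reaction energy by 3.8 kcal/mol.

For the reaction energy in a conductor-like polarizable continuum model of toluene the calculation returns 15.7 kcal/mol for the 3,3,3-trifluoropropyl member and 11.9 kcal/mol for the 2-acetoxyethyl member; the two differ by 3.8 kcal/mol, with the 2-acetoxyethyl member the lower.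

On paper, the 2-acetoxyethyl member's reaction forwards and the 3,3,3-trifluoropropyl member's backwards add up to an exchange, whose energy is the 2-acetoxyethyl member's reaction energy less the 3,3,3-trifluoropropyl member's.

Between the gas phase and the conductor-like model of toluene the shifts in reaction energy are +0.8 kcal/mol for the 3,3,3-trifluoropropyl member, +0.8 kcal/mol for the 2-acetoxyethyl member: the difference stays at -3.8 kcal/mol, the same to the tenth.

For this class the count runs over 74 pairs, which draw on 69 reactions: this change of medium shifts a reaction energy by 0.3 kcal/mol and the difference within a pair by 0.5 kcal/mol, median sizes; in eight pairs out of ten the difference changes by at most 0.9 kcal/mol; of 47 pairs with a lower member in the gas phase, that member is still the lower in the conductor-like model of toluene in 44, the other one in none, and the call is too close in 3; that count includes this pair.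

For one more pair from the class, no correction is applied: the difference in the gas phase is taken over in the conductor-like model of toluene, and eight times out of ten that misses by 0.9 kcal/mol or less; of the 47 ranked pairs the ranking survives in 44; here the difference is no steadier than a single reaction energy, whose median shift is 0.3 kcal/mol against 0.5 kcal/mol; whether the continuum model is right in itself, these counts do not say.

In this pair the difference is the same to the tenth at both settings, within the rule's 0.9 kcal/mol; in the gas phase as in the conductor-like model of toluene, the lower reaction energy belongs to the 2-acetoxyethyl member.

How often such an estimate holds was counted on some computed cases of the class; for further cases it may hold less often.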